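Which groups sit on or next to the reacting atoms of `Br[c:1]1[cH:6][cH:7]o[cH:4]1.C[C:9](c1ncco1)=[S:8]>>C[C@@:9]1(c2ncco2)[C@H:7]2O[C@H:4]([C:1](Br)=[CH:6]2)[S:8]1`?

In the furan `Br[c:1]1[cH:6][cH:7]o[cH:4]1`, the ring oxygen stands between C4 and C7, and each of these two carbons bears a hydrogen. Bromine sits on C1, the ring neighbour of C4, and C6 is the ring neighbour of C7. In `C[C:9](c1ncco1)=[S:8]`, S8 is doubly bonded to C9, and C9 also carries a methyl group and an oxazole ring, attached through the ring carbon between its nitrogen and oxygen.

The step drawn here, read from left to right, is a hetero-Diels-Alder reaction of a diene with a thiocarbonyl compound.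

Which atoms take part? The diene runs C4, C1, C6, C7 along the furan, and C9 and S8 are its partners.

Which bonds change? C7-C9 forms and C4-S8 forms. C9-S8 drops to a single bond, as do C7-C6 and C1-C4, while C6-C1 rises to a double bond. At the saddle point the reacting atoms form a ring of six atoms, and the shape is endo.

What is new in the product `C[C@:9]1(c2ncco2)[S:8][C@@H:4]2O[C@H:7]1[CH:6]=[C:1]2Br`? A six-membered ring now contains C9 and S8, and the furan oxygen bridges it. C7 now bears C9, and C4 now bears sulfur. C9 carries four different groups: methyl, oxazole, sulfur and C7.

The two barriers are taken from the separated molecules; one level serves throughout, B3LYP-D3(BJ)/def2-SVP, for geometries and harmonic frequencies too; free energies are for ideal gases at 1 atm each, 298.15 K; in this class two molecules meet at the saddle point.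

To reach a free energy of activation the electronic barrier is corrected for zero-point energy, for thermal enthalpy and, through minus the temperature times its change, for entropy.

This step's barrier: 7.4 kcal/mol in electronic energy, 22.2 kcal/mol in free energy; the correction is +14.8 kcal/mol.

Taken alone the entropy term amounts to +14.2 kcal/mol; joining two freely moving molecules into one unit at the saddle point trades translation and rotation for vibration.

+14.7 kcal/mol is the median correction over 148 of the class's steps, and +13.8 kcal/mol to +15.8 kcal/mol holds four in five of them; the step told here lies inside that range.

For a further step of the class: its electronic barrier plus 14.7 kcal/mol, margin 1.1 kcal/mol: enough in at least four of five counted steps.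

For this step the sum is 22.1 kcal/mol, the computed barrier 22.2 kcal/mol: a gap of 0.1 kcal/mol, inside the margin.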